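A: What does it take for the hydrogen on sulfur to reach silicon in this adduct?

B: Start with the structures. What is drawn?

A: From left to right, the step reads `COc1ccc(C[S@H+:5][Si-:9](C)C)cc1>>COc1ccc(C[S:5][SiH:9](C)C)cc1`.

B: And what class of step is that?

A: As drawn, from left to right, this step is a shift of a hydrogen from sulfur to silicon in the Lewis adduct of a silylene with a single thiol molecule, the second half of the insertion into the S-H bond, computed in the gas phase.

B: Which groups sit on the reacting atoms?

A: S5 carries H5, Si9 and a methylene group joined to a benzene ring, and that ring bears a methoxy group. Si9 carries two methyl groups and S5. The left side has a formal plus charge on S5 and a formal minus charge on Si9; the right side has neither.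

B: Then which bonds change as drawn?

A: S5-H5 breaks and Si9-H5 forms, in the same step. The link between S5 and Si9 is drawn single on both sides.

B: What does the geometry look like at the top of the path?

A: The optimised structure has lengths of 1.71 Å for Si9-H5 and 1.59 Å for S5-H5 at the transition state. The path starts with S5-H5 at 1.35 Å at the reactant end of the path and ends with Si9-H5 at 1.50 Å at the product end of the path.

B: How far has each bond come at that point?

A: Some definitions go in here: charges are IAO charges and bond orders are Wiberg bond orders in the IAO basis, at B3LYP-D3(BJ)/def2-SVP. In the calculation, Si9-H5 has covered 54% of the way to its product bond order at the transition state, and S5-H5 has covered 53% of the way to its product bond order. Si9-H5 and S5-H5 are about equally far along at the transition state.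

B: What about the link between sulfur and silicon?

A: The transition state carries an Si9-S5 bond order of 0.69 at the transition state.

B: Where does this point lie between the two ends?

A: The saddle point is central, and the path runs in one stage.

B: The formal charges vanish across the step. Where does the computed charge go as the hydrogen crosses?

A: Compare Si9 with a charge of 0.27 e at the reactant end of the path with Si9 with a charge of 0.50 e at the transition state. Sulfur pairs up the same way, as S5 with a charge of 0.15 e at the reactant end of the path beside S5 with a charge of -0.07 e at the transition state.

B: Back to the opening question, then. What is the cost?

A: The setting, unless another is named: electronic energy, ωB97M-V/def2-TZVP//B3LYP-D3(BJ)/def2-SVP, the gas phase, with a barrier measured from the minimum at the reactant end of the path. The hydrogen shift faces a 13.5 kcal/mol barrier in electronic energy above the minimum at the reactant end of the path at ωB97M-V/def2-TZVP//B3LYP-D3(BJ)/def2-SVP in the gas phase.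

B: And where does the step end?

A: The calculation closes the step with a reaction energy that comes to -54.4 kcal/mol in electronic energy between the minima at the two ends of the path at ωB97M-V/def2-TZVP//B3LYP-D3(BJ)/def2-SVP in the gas phase.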